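Which bonds have to be made and broken to pass from the left side to the right side of `c1ccc(C[N:4]=[N+:6]=[N-:3])cc1.C[C:1]1=[CH:9]C1>>C[C@@:1]12C[C@@H:9]1[N:3]=[N:6][N:4]2Cc1ccccc1`?

The step drawn here, read from left to right, is a 1,3-dipolar cycloaddition of an azide to an alkene.

Two bonds are new, N4-C1 and N3-C9, and each joins an end of the azide to a carbon of the alkene. No bond is broken outright: every pair of atoms bonded on the left is still bonded on the right. C1-C9 drops to a single bond, and N4-N6 drops to a single bond.

What does the azide bring? It is benzyl azide, `[N-:3]=[N+:6]=[N:4]Cc1ccccc1`, with an open chain of three nitrogens. N4 is the substituted end of that chain and carries the methylene of the benzyl group, which in turn carries the phenyl ring. N6 is the middle atom, with a formal positive charge. N3 is the bare end, with a formal negative charge. A double bond is drawn between N3 and N6 on both sides of the arrow.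

What does the alkene bring? It is methylcyclopropene, `C[C:1]1=[CH:9]C1`, a three-membered ring of C1, C9 and one methylene carbon, with its double bond inside the ring. C1 carries a methyl group, and C9 carries one hydrogen. N4, the nitrogen with the benzyl group, is joined to the methyl-bearing C1, and N3 to C9.

What is new in the product, `C[C@@:1]12C[C@@H:9]1[N:3]=[N:6][N:4]2Cc1ccccc1`? A five-membered ring of C1, C9, N3, N6 and N4 now shares C1-C9 with the three-membered ring. C1 bears no hydrogen, C9 keeps its one hydrogen, and N4 has three single bonds, one of them to the benzyl group. The formal charges of the azide are gone.

Gas phase, electronic energies, barriers from the separated molecules; the geometries come from B3LYP-D3(BJ)/def2-SVP. From B3LYP/def2-SVP to B3LYP-D3(BJ)/def2-SVP this step's barrier goes from 17.8 kcal/mol to 9.6 kcal/mol: by -8.2 kcal/mol. Of its class 443 steps are computed alike: for them that move has a median of -7.8 kcal/mol, and eight of ten lie between -9.4 kcal/mol and -6.3 kcal/mol: this step lies inside that span. The barrier at B3LYP/def2-SVP with the class's median added came within 1.6 kcal/mol of the barrier at B3LYP-D3(BJ)/def2-SVP in eight of ten or more of these steps: allow for as much on a next step of the class. On this step itself 17.8 kcal/mol with the median added gives 10.0 kcal/mol, 0.4 kcal/mol from the 9.6 kcal/mol at B3LYP-D3(BJ)/def2-SVP: within that allowance.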